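B: Take `C1CCC([C@@H:2]2[CH:3]=[CH:9][S:7]2)C1>>C1CCC(/[CH:2]=[CH:3]/[CH:9]=[S:7])C1`: how far has the breaking bond stretched at the transition state, and what does the climb there cost?

A: The step drawn here, read from left to right, is a four-electron ring opening of a 2H-thiete.

B: What can we read off the drawing?

A: The left side is a four-membered ring holding one sulfur atom and one carbon-carbon double bond. C2 is the saturated ring carbon. It bears the cyclopentyl group and a hydrogen, and it is bonded to S7 and C3. One bond breaks, S7-C2. On the right, the ring is gone and an open chain remains. As drawn, S7-C9 rises to a double bond, C3-C2 rises to a double bond, and C9-C3 drops to a single bond.

B: That leaves several questions. Does S7-C2 give way on its own while the other bonds wait? Where between the two ends does the saddle point lie? Which way does charge move along the breaking bond?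

A: Begin with the geometry. The ring opens from an S7-C2 distance of 1.89 Å at the reactant end of the path to an S7-C2 distance of 2.47 Å at the transition state.

B: And the electrons? Distance alone leaves that open.

A: By bond order is meant the Wiberg bond order in the IAO basis, by charge the IAO charge, at B3LYP-D3(BJ)/def2-SVP. The breaking bond stands at an S7-C2 bond order of 0.57 at the transition state, and S7-C2 has covered 47% of the way to its product bond order. Its neighbours in the ring carry an S7-C9 bond order of 1.36, a C3-C2 bond order of 1.27 and a C9-C3 bond order of 1.60.

B: Where does that place the saddle point, and is there any intermediate stage along the way?

A: This is a central transition state. In the calculation, along the path the bonds change in one stage.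

B: What about the charge on the two ends of the breaking bond?

A: On the sulfur side, the path leads from S7 with a charge of 0.08 e at the reactant end of the path to S7 with a charge of -0.10 e at the transition state. On the carbon side, it leads from C2 with a charge of -0.13 e at the reactant end of the path to C2 with a charge of 0.00 e at the transition state.

B: Now the cost. How high is the climb?

A: First the convention: the level is ωB97M-V/def2-TZVP//B3LYP-D3(BJ)/def2-SVP in the gas phase, the energies are given in electronic energy and a barrier is counted from the reactant at its lowest located minimum, unless something else is named. The climb comes out as a barrier of 27.4 kcal/mol above the reactant at its lowest located minimum, in electronic energy at ωB97M-V/def2-TZVP//B3LYP-D3(BJ)/def2-SVP in the gas phase.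

B: Does a continuum solvent move that figure?

A: Going from the gas phase to the SMD (solvation model based on density) continuum model of acetonitrile at B3LYP-D3(BJ)/def2-SVP, in electronic energy, lowers the barrier, counted from the reactant at its lowest located minimum, by 2.1 kcal/mol.

B: And where does the step end?

A: The step ends with a reaction energy of -3.8 kcal/mol between the reactant and the product, each at its lowest located minimum, in electronic energy at ωB97M-V/def2-TZVP//B3LYP-D3(BJ)/def2-SVP in the gas phase.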